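`N#C/[CH:7]=[CH:5]/[CH:8]=[CH2:9].CC1(C)CC(C)(C)[C:6]1=[S:2]`

The bonds to be made are C9-C6 and C7-S2, in this reaction as drawn: `N#C/[CH:7]=[CH:5]/[CH:8]=[CH2:9].CC1(C)CC(C)(C)[C:6]1=[S:2]>>CC1(C)CC(C)(C)[C:6]12[CH2:9][CH:8]=[CH:5][C@@H:7](C#N)[S:2]2`. As drawn, from left to right, this step is a hetero-Diels-Alder reaction of a diene with a thiocarbonyl compound. The diene is an open chain of four carbons, running C9, C8, C5, C7. Its double bonds are C9-C8 and C5-C7, joined by the single bond C8-C5. C9 is the unsubstituted end, a methylene carbon. C7, the other end, bears one hydrogen and a cyano group. The thiocarbonyl partner is a four-membered carbon ring. Its ring carbon C6 carries S2 through a double bond and has no hydrogen. Each ring neighbour of C6 bears two methyl groups, and the fourth ring atom, across from C6, is a methylene carbon. So the new bonds join the methylene end of the diene to the thiocarbonyl carbon, and the cyano-bearing end to sulfur. No bond breaks outright. C6-S2 drops to a single bond. C9-C8 and C5-C7 each drop to a single bond, and C8-C5 rises to a double bond. The product has a new six-membered ring holding one sulfur atom, spiro-joined at C6 to the four-membered ring. C6 now bears S2 and C9 beside its two ring neighbours. C7 now bears S2 beside its hydrogen, its cyano group and C5, and it is a stereocentre. Both barriers start from the separated molecules; B3LYP-D3(BJ)/def2-SVP, gas phase, is the level of geometries, harmonic frequencies and energies alike; in this class two molecules meet at the saddle point. Vibrations keep half a quantum each even at absolute zero: the zero-point energy; its change on the way to the saddle point goes into the barrier. This step has an electronic barrier of 15.3 kcal/mol; with zero-point energy it stands at 17.1 kcal/mol: a correction of +1.8 kcal/mol. 148 of this class's steps give a median correction of +1.4 kcal/mol; their middle four fifths span +0.9 kcal/mol to +1.8 kcal/mol; the step told here lies at the upper end of that range. With only the electronic barrier of a further step in hand: add 1.4 kcal/mol, keep 0.5 kcal/mol as margin; at least four of five counted steps lay inside. Checked on this step itself: 16.7 kcal/mol from the rule, 17.1 kcal/mol from the calculation, a distance of 0.4 kcal/mol, inside the margin.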